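`Clc1ccc([N:6]=[N+:7]=[N-:8])cc1.Fc1cc(F)cc([C:4]#[N:1])c1`

We have two bonds to make, N6-C4 and N8-N1, in `Clc1ccc([N:6]=[N+:7]=[N-:8])cc1.Fc1cc(F)cc([C:4]#[N:1])c1>>Fc1cc(F)cc(-[c:4]2[n:6](-c3ccc(Cl)cc3)[n:7][n:8][n:1]2)c1`. The step drawn here, read from left to right, is a 1,3-dipolar cycloaddition of an organic azide to a cyano group. Let us name the two molecules on the board: partner A is `[N-:8]=[N+:7]=[N:6]c1ccc(Cl)cc1`, which bears N6, N7 and N8, and partner B is `[N:1]#[C:4]c1cc(F)cc(F)c1`, which bears N1 and C4. The drawing marks no bond to break. N6 and C4 each carry an aryl ring, so the new N6-C4 bond joins the two substituted atoms, while N8 and N1 carry no substituent. The product holds a five-membered ring of four nitrogens and one carbon.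

So we have open questions. How long are the two new contacts at the saddle point? Is one of them further along than the other? Which partner gives electrons, and what does it cost to bend each one into shape?

We start with the geometry. The optimised saddle point has 1.94 Å for N6-C4 and 2.02 Å for N8-N1 at the transition state. For comparison, the product end of the path has N6-C4 measuring 1.36 Å at the product end of the path and N8-N1 measuring 1.35 Å.

How far has each bond come? Here charges are IAO charges and bond orders are Wiberg bond orders in the IAO basis, at B3LYP-D3(BJ)/def2-SVP. The transition state carries an N6-C4 bond order of 0.40 at the transition state and an N8-N1 bond order of 0.41. On average the two forming bonds stand at 32% of their change in bond order, and at the transition state, N6-C4 and N8-N1 are about equally far along. What about the azide chain and the cyano group? At the same point we find an N7-N8 bond order of 2.10 at the transition state and a C4-N1 bond order of 2.42. Where between the two ends does the saddle point lie? The saddle point is early, and the path runs in one stage.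

Now the flow of electrons. Partner A has given up 0.05 e of charge at the transition state, and partner B has taken up 0.05 e of charge at the transition state. Among the frontier orbitals, the gap from the HOMO of partner A to the LUMO of partner B at B3LYP-D3(BJ)/def2-SVP, 4.3 eV, is smaller than the gap from the HOMO of partner B to the LUMO of partner A at B3LYP-D3(BJ)/def2-SVP, 6.4 eV.

How high is the climb? For the energies, the level is ωB97M-V/def2-TZVP//B3LYP-D3(BJ)/def2-SVP in the gas phase, the energies are given in enthalpy and a barrier is counted from the separated molecules, unless something else is named. The calculation gives a barrier of 25.7 kcal/mol in enthalpy above the separated molecules at ωB97M-V/def2-TZVP//B3LYP-D3(BJ)/def2-SVP in the gas phase. What about the bending of each partner? We see that the electronic distortion energy of partner A at B3LYP-D3(BJ)/def2-SVP in the gas phase, 26.4 kcal/mol, is larger than that of partner B, 10.7 kcal/mol. Set against this cost stands an electronic interaction energy of -15.9 kcal/mol between the two distorted partners at the transition state at B3LYP-D3(BJ)/def2-SVP in the gas phase.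

And where does the step end? It closes with a -28.1 kcal/mol reaction energy in enthalpy between the separate, relaxed molecules of the two sides at ωB97M-V/def2-TZVP//B3LYP-D3(BJ)/def2-SVP in the gas phase.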